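Trust nothing that is not drawn, and start at the reactant end. The reaction as drawn is `CC[Se:2]C.Clc1ccc([C:3](=[O:6])[O:7][OH:5])cc1>>CC[Se@@:2](C)=[O:5].Clc1ccc([C:3]([OH:6])=[O:7])cc1`. As drawn, from left to right, this step is an oxidation of a selenide to the selenoxide by a peracid. Take the left side first. Se2 carries an ethyl group and a methyl group, and it has no bond to oxygen. In the other molecule a chlorine-bearing benzene ring is bonded to C3, C3 carries O6 by a double bond and O7 by a single bond, and O7 is bonded to O5, which carries H5. On the right side Se2 is bonded to O5, and the former H5 is bonded to O6. So Se2-O5 and H5-O6 form, while O5-H5 and O5-O7 break: two bonds form and two break. O5 is the atom to watch: O5-O7 and O5-H5 are its only two bonds, and both break, while Se2-O5 forms. O7-C3 rises to a double bond and C3-O6 drops to a single bond.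

Every claim from here on needs its terms fixed. What follows is electronic energy at B3LYP-D3(BJ)/def2-SVP in the gas phase wherever nothing else is named, with each barrier counted from the complex of the two partners. By bond order is meant the Wiberg bond order in the IAO basis, by charge the IAO charge.

Where does the transition state lie? 25% of the stretch of the path in which the bonds change lies before the transition state. How far have Se2-O5, H5-O6, O5-H5 and O5-O7 come at that saddle point? At the transition state the four forming and breaking bonds stand, on average, at 19% of their change in bond order; under 40% counts as early and over 60% as late, so it is early; the per cent of the stretch measures something else, the place on the way. How high is the climb to it? The calculation gives an 8.1 kcal/mol barrier in electronic energy above the complex of the two partners at B3LYP-D3(BJ)/def2-SVP in the gas phase. Beside it stands a 16.2 kcal/mol barrier in electronic energy above the complex of the two partners at ωB97M-V/def2-TZVP//B3LYP-D3(BJ)/def2-SVP in the gas phase.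

What distance separates Se2 from O5, and H5 from O6, on the path? 25% of the way along the stretch of the path in which the bonds change the electronic energy at B3LYP-D3(BJ)/def2-SVP in the gas phase lies 8.1 kcal/mol above the complex of the two partners; Se2-O5 measures 2.37 Å (bond order 0.36), H5-O6 measures 1.76 Å (0.10), O5-H5 measures 0.99 Å (0.76), O5-O7 measures 1.73 Å (0.60).

The path has a single stage. Do O5-O7 and H5-O6 change together, or one after the other? Along the path O5-O7 changes before H5-O6. And Se2-O5 against O5-H5? Along the path Se2-O5 changes before O5-H5. At the saddle point itself, which has come further, Se2-O5 or H5-O6? At the transition state, Se2-O5 is further along than H5-O6. And O5-O7 against O5-H5? O5-O7 is further along than O5-H5 at the transition state. Where does O5-O7 reach the midpoint of its change? O5-O7 reaches half of its change at 35% of the stretch of the path in which the bonds change. And Se2-O5? Se2-O5 reaches half of its change at 44% of that stretch. Is O5-H5 separate from H5-O6, or do these two bonds move as a pair? Along the path H5-O6 and O5-H5 change together. Where do H5-O6 and O5-H5 reach their midpoints? H5-O6 reaches half of its change at 91% of the stretch of the path in which the bonds change, and O5-H5 reaches half of its change at 92% of that stretch.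

Which oxygen holds H5, O5 or O6, at the close of that stretch? 100% of the way along the stretch of the path in which the bonds change the electronic energy at B3LYP-D3(BJ)/def2-SVP in the gas phase lies 18.1 kcal/mol below the complex of the two partners; Se2-O5 measures 1.74 Å (bond order 1.07), H5-O6 measures 1.09 Å (0.60), O5-H5 measures 1.46 Å (0.25), O5-O7 measures 2.39 Å (0.02). At 100% of that stretch the path is not yet at its end: the energy there lies 23.6 kcal/mol above the minimum at the product end of the path. For the whole path the calculation finds a reaction energy of -41.7 kcal/mol in electronic energy between the minima at the two ends of the path at B3LYP-D3(BJ)/def2-SVP in the gas phase.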